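`C[C:3]#[N+:4][O-:6].C[C:2]1=[CH:7]CCCC1=O>>C[C:3]1=[N:4][O:6][C@H:7]2CCCC(=O)[C@@:2]12C`

`C[C:3]#[N+:4][O-:6].O=C1CCC[CH:7]=[C:2]1Cl>>C[C:3]1=[N:4][O:6][C@H:7]2CCCC(=O)[C@@:2]12Cl`

The two reactions drawn here belong to one class: read from left to right, each is a 1,3-dipolar cycloaddition of a nitrile oxide to an alkene.

The methyl member and the chloro member start from the same nitrile oxide, acetonitrile oxide, in which C3 carries a methyl group and a triple bond to N4, and N4, with a formal positive charge, is bonded to O6, with a formal negative charge. The alkene partner in each is a cyclohexenone: a six-membered ring with a ketone carbon and, next to it, a ring double bond between C2 and C7, with one hydrogen on C7. In both members two bonds form: C3-C2 joins the nitrile oxide carbon to one alkene carbon, and O6-C7 joins its oxygen to the other. In the same step C2-C7 drops to a single bond and C3-N4 drops to a double bond. The one group that is changed stands on C2: a methyl group in the methyl member, a chlorine atom in the chloro member. It therefore sits directly on an atom that gains a bond, and that atom is also bonded to the ketone carbon. Each product is bicyclic: a new ring of five atoms, C3, N4, O6, C7 and C2, is fused to the cyclohexanone ring through the bond between C2 and C7, and the ketone stays intact.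

Each structure is the one optimised at B3LYP-D3(BJ)/def2-SVP, whatever the level of its energy; electronic energy and the gas phase hold for every barrier here; a gap is called only where it is larger than 1.0 kcal/mol; for either member a barrier is the height above the separated molecules.

At B3LYP/def2-SVP the barrier is 16.2 kcal/mol for the methyl member and 15.1 kcal/mol for the chloro member; the chloro member's is the lower by 1.1 kcal/mol.

The methyl member's barrier stands at 6.5 kcal/mol and the chloro member's at 5.4 kcal/mol at B3LYP-D3(BJ)/def2-SVP: the two lie 1.1 kcal/mol apart, and the chloro member has the lower barrier.

Between B3LYP/def2-SVP and B3LYP-D3(BJ)/def2-SVP the two barriers move by -9.7 kcal/mol (the methyl member) and -9.7 kcal/mol (the chloro member): taken as the chloro member's barrier less the methyl member's, the gap is -1.1 kcal/mol before the change and after, no move to the tenth.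

Across 781 counted pairs of 884 reactions in this class, a gap moves by 0.5 kcal/mol in the median where a barrier moves by 7.6 kcal/mol (sizes alone), and by 1.2 kcal/mol or less in eight pairs of ten; among the 420 pairs with a called gap at B3LYP/def2-SVP the order is the same at B3LYP-D3(BJ)/def2-SVP for 353, the other way round for 8 and too close to call for 59; this pair is one of those counted.

For a further pair of this class, the estimate of the gap at B3LYP-D3(BJ)/def2-SVP is the gap at B3LYP/def2-SVP, to within 1.2 kcal/mol in eight cases of ten; the barriers themselves move at least twice as far: 7.6 kcal/mol in the median against 0.5 kcal/mol; these numbers leave aside how near either level comes to the truth.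

The gap of this pair moves by 0.0 kcal/mol, which lies within the 1.2 kcal/mol of eight in ten; the pair's order holds: the chloro member has the lower barrier at B3LYP/def2-SVP and at B3LYP-D3(BJ)/def2-SVP.

How often such an estimate holds was counted on some computed cases of the class; for further cases it may hold less often.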